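`COC(=O)[C:4]1=[C:8](OC)[CH2:7][S:3](=O)(=O)[CH2:1]1>>COC(=O)[C:4]([C:8](OC)=[CH2:7])=[CH2:1].O=[S:3]=O`

`CO[C:4]1=[C:8](OC)[CH2:7][S:3](=O)(=O)[CH2:1]1>>CO[C:4]([C:8](OC)=[CH2:7])=[CH2:1].O=[S:3]=O`

As drawn, from left to right, either reaction is a cheletropic loss of sulfur dioxide from a 3-sulfolene to a diene.

A single group separates the two structures: the methoxycarbonyl member carries a methoxycarbonyl group on C4, and the methoxy member carries a methoxy group there. The rest of the drawing is common to both. Each reactant is a five-membered ring of four carbons and one sulfur, and the sulfur bears two oxygens. Within that ring, S3 is bonded to the methylene carbons C1 and C7, C1 is bonded to C4, C7 is bonded to C8, and a double bond joins C4 to C8. C8 bears a methoxy group in both members. Two bonds break, C7-S3 and C1-S3, and no bond forms between atoms that were unconnected in the reactant. In the carbon chain, C4-C1 rises to a double bond, C7-C8 rises to a double bond, and C8-C4 drops to a single bond. The changed group thus stands on C4, which keeps all its neighbours and lies next to C1, whose bond to S3 breaks. The products are sulfur dioxide, which holds S3, and an open-chain diene with methylene ends at C1 and C7, its inner carbons C4 and C8 keeping their groups.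

Two barriers that lie 1.0 kcal/mol or less apart count as too close to call; no structure is optimised anew for either level: the geometries are those of B3LYP-D3(BJ)/def2-SVP; all barriers here are electronic energies in the gas phase; both members' barriers are counted from the reactant at its lowest located minimum. The barriers at M06-2X/def2-TZVP are 31.8 kcal/mol for the methoxycarbonyl member and 30.5 kcal/mol for the methoxy member; between the two lies a gap of 1.3 kcal/mol, the methoxy member being the lower. At ωB97M-V/def2-TZVP the calculation gives 33.6 kcal/mol for the methoxycarbonyl member and 32.2 kcal/mol for the methoxy member, a gap of 1.4 kcal/mol with the methoxy member as the lower. The methoxycarbonyl member's barrier moves by +1.8 kcal/mol from M06-2X/def2-TZVP to ωB97M-V/def2-TZVP, the methoxy member's by +1.7 kcal/mol: the gap (the methoxy member's barrier less the methoxycarbonyl member's) goes from -1.3 kcal/mol to -1.4 kcal/mol and so moves by 0.1 kcal/mol. With 397 pairs of 293 reactions of this class counted, the same change of level moves a barrier by 2.1 kcal/mol in the median and a pair's gap by 0.2 kcal/mol, sizes without sign; eight of ten gaps move by 0.4 kcal/mol or less; counted over the 240 pairs whose gap is called at M06-2X/def2-TZVP: the same order at ωB97M-V/def2-TZVP in 227, the other order in none, too close to call in 13; this pair is among those counted. With a further pair of the class in view, the gap at M06-2X/def2-TZVP carries over to ωB97M-V/def2-TZVP as it is, within 0.4 kcal/mol in eight cases of ten; a single barrier is another matter: its median move, 2.1 kcal/mol, is at least twice the gap's, 0.2 kcal/mol; how true either level is lies outside these numbers. Worked on this pair: a move of 0.1 kcal/mol, within the 0.4 kcal/mol that eight of ten keep; the pair's order holds: the methoxy member has the lower barrier at M06-2X/def2-TZVP and at ωB97M-V/def2-TZVP.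

How often such an estimate holds was counted on some computed cases of the class; for further cases it may hold less often.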